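`C[SiH:5](C)[CH2:6][CH:4]=[O:3]>>C[SiH:5](C)[O:3][CH:4]=[CH2:6]` and `C[Si](C)(C)O[C:4]([CH2:6][SiH:5](C)C)=[O:3]>>C[Si](C)(C)O[C:4](=[CH2:6])[O:3][SiH:5](C)C`.

Taken from left to right as drawn, the one reaction is a 1,3-shift of a silyl group from carbon to oxygen and so is the other.

The single change between the two structures is on C4: the hydrogen there in the hydrogen member is a trimethylsiloxy group in the trimethylsiloxy member. On the left-hand side of the hydrogen member stands an aldehyde whose carbonyl carbon C4 is bonded to the methylene carbon C6, and C6 carries the dimethylsilyl group through Si5. On the left-hand side of the trimethylsiloxy member stands a trimethylsilyl ester with the same chain of Si5, C6, C4 and O3. The right-hand side is a silyl enol ether in the hydrogen member and a silyl ketene acetal in the trimethylsiloxy member. In both reactions the right-hand side has the Si5-O3 bond, absent on the left-hand side, and the Si5-C6 bond is gone. C6-C4 rises to a double bond, and C4-O3 drops to a single bond. On both sides of the trimethylsiloxy member the group is bonded through its own oxygen to C4, an atom whose bonds change. It stands next to O3 and C6, the atoms that hold the Si5-O3 and Si5-C6 bonds.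

Both reaction energies are defined alike: the difference between the reactant and the product, each at its lowest located minimum, with the left-hand side subtracted; what is compared throughout is the reaction energy at B3LYP-D3(BJ)/def2-SVP in the gas phase; the four numbers rest on the structures optimised at B3LYP-D3(BJ)/def2-SVP, on which the harmonic frequencies are computed at the same level; reaction energies are ranked with their signs, the more negative being the lower, and not ranked at 1.0 kcal/mol or less apart; the zero-point-corrected energy of a molecule is its electronic energy together with what its harmonic vibrations hold at absolute zero.

In electronic energy the reaction energy of the hydrogen member is -9.5 kcal/mol and that of the trimethylsiloxy member 6.4 kcal/mol; the hydrogen member's reaction energy is the lower of the two, by 15.9 kcal/mol.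

The hydrogen member has a reaction energy of -9.1 kcal/mol in the zero-point-corrected energy, the trimethylsiloxy member one of 5.8 kcal/mol; the two differ by 14.9 kcal/mol, with the hydrogen member the lower.

The difference, the trimethylsiloxy member's reaction energy less the hydrogen member's, is itself a reaction energy: that of a formal exchange, the trimethylsiloxy member's reaction run forwards and the hydrogen member's run backwards.

The shifts from electronic energy to the zero-point-corrected energy are +0.4 kcal/mol (the hydrogen member) and -0.6 kcal/mol (the trimethylsiloxy member); that takes the difference from +15.9 kcal/mol to +14.9 kcal/mol: a change of 1.0 kcal/mol.

For 196 pairs from 185 reactions of the class, this change of the kind of energy shifts a reaction energy by 0.2 kcal/mol and the difference within a pair by 0.2 kcal/mol, median sizes; in eight pairs out of ten the difference changes by at most 0.4 kcal/mol; of 145 pairs with a lower member in electronic energy, that member is still the lower in the zero-point-corrected energy in 143, the other one in none, and the call is too close in 2; that count includes this pair.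

For one more pair from the class, take the difference in the zero-point-corrected energy to be its value in electronic energy: within 0.4 kcal/mol of that value eight times out of ten; in 143 of the 145 ranked pairs the lower member stays the same; here the difference is no steadier than a single reaction energy, whose median shift is 0.2 kcal/mol against 0.2 kcal/mol; what is measured is the change of the kind of energy, not the error of the harmonic treatment.

For this pair the rule is off by 1.0 kcal/mol, a miss outside the 0.4 kcal/mol that covers eight pairs in ten; in electronic energy as in the zero-point-corrected energy, the lower reaction energy belongs to the hydrogen member.

How often such an estimate holds was counted on some computed cases of the class; for further cases it may hold less often.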